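`C[C:6](=[C:9]=O)[C@@H:7](C)[C:4](N)=O`

Look at C7-C9, C4-C6 and C7-C4, the bonds to be made and broken in `C[C:6](=[C:9]=O)[C@@H:7](C)[C:4](N)=O>>C[C@:6]1([C:4](N)=O)[C:9](=O)[C@H:7]1C`. The steps of its class are taken from two public data sets and computed anew: those in which the same pattern of bonds between the same elements forms, breaks and changes in order. What are you starting from? It is an open chain with a ketene unit at one end and a primary amide group at the other. C9 is the central carbon of the ketene: it carries a double bond to its oxygen and a double bond to C6. C6 bears a methyl group and is singly bonded to C7. C7 is a stereocentre: it bears a hydrogen, a methyl group and C4. C4 is the carbonyl carbon of the amide, and it carries the amide oxygen and the amide nitrogen. So four carbons stand in a row, C9, C6, C7 and C4, and the reactant has no ring. What has to happen to that row? C7-C4 breaks, and the amide carbon C4 leaves C7. C4-C6 forms, and the amide group now stands on the neighbouring carbon of the chain. C7-C9 forms as well, joining the two carbons on either side of C6. C6-C9 drops to a single bond. How many changes is that? Two bonds form, one breaks, and one changes its order. At the saddle point the reacting atoms, C4, C6, C7 and C9, form a ring of four atoms. What is new in the product is a ring of three carbons, C6, C7 and C9: a cyclopropanone with C9 as its ketone carbon, C6 bearing the amide group as well as its methyl group, and C7 keeping its hydrogen and its methyl group. Barriers from the minimum at the reactant end of the path, in electronic energy, in the gas phase, on geometries optimised at B3LYP-D3(BJ)/def2-SVP. Between M06-2X/def2-TZVP and ωB97M-V/def2-TZVP this step's barrier moves by -0.8 kcal/mol: from 85.8 kcal/mol to 85.0 kcal/mol. Its class, 256 steps computed alike, has a median of +0.8 kcal/mol for that change, with eight of ten from -0.4 kcal/mol to +2.1 kcal/mol: this step lies under the lower end of that span. In eight of ten or more of these steps the class's median, added to the barrier at M06-2X/def2-TZVP, gave the barrier at ωB97M-V/def2-TZVP to within 1.3 kcal/mol: on a next step of the class computed alike allow for that much. This step's own sum, 86.6 kcal/mol, misses its barrier at ωB97M-V/def2-TZVP by 1.6 kcal/mol: more than the allowance; without the median added the miss is 0.8 kcal/mol; this step is itself among the 256 steps counted.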